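The bonds to be made and broken, named by their atom labels, are read from the structures of the reaction as drawn: `C=C[C:7]([CH:8]=[CH2:3])=[O:1].C1C[CH:9]=[CH:5]O1>>C=C[C:7]1=[CH:8][CH2:3][C@H:5]2OCC[C@H:9]2[O:1]1`. As drawn, from left to right, this step is a hetero-Diels-Alder reaction of a heterodiene with an alkene. The heterodiene lies in `C=C[C:7](=[O:1])[CH:8]=[CH2:3]`, a divinyl ketone, in which O1 is the carbonyl oxygen, C7 the carbonyl carbon, C8 the vinyl carbon bonded to C7, and C3 the methylene end of that vinyl group. The four atoms O1, C7, C8 and C3 make up the heterodiene; the second vinyl group on C7 stands outside this unit and passes unchanged into the product. The alkene is `[CH:9]1=[CH:5]OCC1`, a dihydrofuran, which is a five-membered ring with one oxygen atom. Its double bond joins C5 and C9. C5 bears the ring oxygen and one hydrogen, and C9 bears a ring methylene group and one hydrogen. Two bonds form: C3-C5 joins the methylene end of the heterodiene to the alkene carbon that bears the ring oxygen, and O1-C9 joins the carbonyl oxygen to the other alkene carbon. Nothing breaks outright, and the remaining changes are changes of bond order. C7-O1, C3-C8 and C5-C9 each drop to a single bond, and C8-C7 rises to a double bond. New in `C=C[C:7]1=[CH:8][CH2:3][C@H:5]2OCC[C@H:9]2[O:1]1` is a six-membered ring of O1, C7, C8, C3, C5 and C9, fused at C5-C9 to the five-membered ring, which is now saturated. C7 keeps its vinyl group, C3 is a ring methylene group, and C5 and C9 are stereocentres that each bear one oxygen of the new ring system. The transition state is exo, and at this saddle point the reacting atoms form a ring of six atoms. Gas phase, electronic energies, barriers from the separated molecules; the geometries come from B3LYP-D3(BJ)/def2-SVP. The barrier of this step: 16.3 kcal/mol at B3LYP-D3(BJ)/def2-SVP; 24.0 kcal/mol at ωB97M-V/def2-TZVP; the move, +7.7 kcal/mol. For that change the class's median is +7.1 kcal/mol over 153 steps computed alike; eight of ten lie between +6.2 kcal/mol and +8.0 kcal/mol; this step lies inside that span. Add the class's median to a barrier at B3LYP-D3(BJ)/def2-SVP: in eight of ten or more of these steps the sum lay within 0.9 kcal/mol of the barrier at ωB97M-V/def2-TZVP; on a next step of the class allow for as much. Held against this step: the sum, 23.4 kcal/mol, lies 0.6 kcal/mol from the barrier at ωB97M-V/def2-TZVP, 24.0 kcal/mol: inside the allowance.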